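Note to self, one molecule rearranging: `C=[N:4][C@H:2](N)[C:6](C)(O)[OH:5]>>C=[N:4][C@@:6](C)(O)[C@H:2](N)[OH:5]`. A carbon-nitrogen bond forms, a carbon-oxygen bond forms, a carbon-nitrogen bond breaks and a carbon-oxygen bond breaks: this step and the other members of its class, steps that start from one molecule, taken from two public data sets and computed anew, share this pattern of bonds. The sorting looks at the changing bonds and at which of them share an atom, at nothing beyond in the molecule; the members hold up to 10 non-hydrogen atoms.

Made and broken, by label: C6-N4 forms, C2-O5 forms, C6-O5 breaks, C2-N4 breaks. The reactant is an open chain with no ring and no formal charge. C2 carries one hydrogen, an amino group, N4 and C6: two nitrogens on one carbon. N4 is an imine nitrogen, double-bonded to a methylene carbon and single-bonded to C2. C6, the neighbour of C2, carries a methyl group and two hydroxyl groups, and O5 is the oxygen of one of those hydroxyls. At the saddle point the reacting atoms form a ring of four atoms. In the product C6 bears the methyl group, its remaining hydroxyl group, C2 and the imine nitrogen N4, and C2 bears its hydrogen, the amino group, C6 and O5 as a hydroxyl oxygen: one nitrogen and one oxygen on each carbon. New in the drawing is a defined configuration at C6.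

Geometries from B3LYP-D3(BJ)/def2-SVP; on them electronic energies in the gas phase, barriers from the minimum at the reactant end of the path. At B3LYP-D3(BJ)/def2-SVP this step's barrier is 80.0 kcal/mol, at ωB97M-V/def2-TZVP 85.7 kcal/mol: a move by +5.7 kcal/mol. The class's own record, 107 steps computed alike: a median move of +1.4 kcal/mol, eight of ten from -1.9 kcal/mol to +6.9 kcal/mol: this step lies inside that span. A median move of +1.4 kcal/mol is less than the scatter around it: the allowance counts for more than the median; for a next step of this class computed alike, add the class's median to its barrier at B3LYP-D3(BJ)/def2-SVP and allow 5.5 kcal/mol either way for the barrier at ωB97M-V/def2-TZVP: eight of ten or more of the counted steps lay inside. This step's own barriers, 80.0 kcal/mol at B3LYP-D3(BJ)/def2-SVP and 85.7 kcal/mol at ωB97M-V/def2-TZVP, differ by 5.7 kcal/mol; with the median added the sum reads 81.4 kcal/mol and misses by 4.3 kcal/mol: within the allowance. This step belongs to the 107 steps counted.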